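`[c:6]1([C:2](=[O:4])[N:1]([C@H:3](C)c2ccc(F)cc2)[CH2:5]c2cc(ccc2)C(=O)O)sc2c(cccc2)[cH:7]1`

I start at C2 and walk outward. C2 carries O4 and, through C6, a benzothiophene ring. C6 sits in the thiophene part, between the sulfur and C7. N1 carries two groups. C3 is a branched carbon with one hydrogen, a methyl group and a fluorophenyl ring. C5 is the methylene of a benzyl group, and that benzyl ring holds a carboxylic acid. Here is the whole molecule: `[c:6]1([C:2](=[O:4])[N:1]([C@H:3](C)c2ccc(F)cc2)[CH2:5]c2cc(ccc2)C(=O)O)sc2c(cccc2)[cH:7]1`. The moving part is C2-N1, the bond joining those two ends. The step is a rotation about the bond from carbon to nitrogen of a tertiary amide. The side of O4 is held by C5 in the first minimum and by C3 in the second minimum. I want numbers for this turn. Behind the coordinates and energies stands OrbMol v2 (a neural network potential).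

A blind forecast came first, and it saw the drawing, the kind of step and a note on the starting form, and no number. The forecaster began from the nitrogen lone pair feeding into the carbonyl, which gave C2-N1 partial double-bond character that any turn had to break. It took a simple tertiary amide in the gas phase as its yardstick and then looked for features that made this one cheaper. The electron-rich benzothiophene ring competed with nitrogen for the carbonyl and weakened the amide resonance, while crowding among C3, C5 and the ring strained the planar minimum, and the perpendicular saddle relieved much of that strain, with pyramidalisation of nitrogen helping a little further. Against this, it weighed the two bulky nitrogen substituents passing the ring edge at C7 or the sulfur, though the ring could twist away. For the end, it judged C3 better placed on the oxygen side, its methine hydrogen in plane near O4 and the slimmer C5 facing the ring, and it expected the end to lie slightly lower, with flexible arms and weak aryl contacts keeping the difference small. At the saddle, it expected the axis to lengthen toward a single bond between a carbonyl carbon and an amine nitrogen.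

Now my turn with the calculation. What does the turn cost? Numbers mean gas-phase electronic energy, counted from the starting form, if nothing else is said. I find a 10.2 kcal/mol barrier in electronic energy. A single starting conformer stands behind the barrier. I also write down a barrier of 10.2 kcal/mol in free energy (298 K, one atmosphere, Grimme's treatment of low modes). Only one of the two paths over the top was calculated. Where does the step land? The step ends 2.1 kcal/mol below its start in electronic energy. In free energy at 298 K, the end minus the start is -1.5 kcal/mol. My notes add 12.3 kcal/mol in electronic energy for the reverse step.

What happens at the moving bond itself? At the saddle point C2-N1 stands at 1.44 Å; it is 1.37 Å in the first minimum and 1.36 Å in the second minimum. At the transition state the dihedral angle O4-C2-N1-C3 comes to 57°; it is about 150° in the first minimum and about -5° in the second minimum. The dihedral angle O4-C2-N1-C5 runs from about 0° in the first minimum to -73° in the transition structure and to about 160° in the second minimum. At the saddle point both groups on N1 lean toward O4, one on each face of the carbonyl plane. At the saddle point the total of the bond angles around N1 comes to about 340°; it is 354° in the first minimum and 359° in the second minimum. I keep walking outward. C2-O4 moves from 1.22 Å through 1.21 Å at the transition state to 1.22 Å. C2-C6 passes from 1.50 Å in the first minimum to 1.47 Å at the saddle point and to 1.49 Å in the second minimum. Does the ring join in? A turn about C2-C6 comes with the motion. The tilt about C2-C6, counted from flat, moves from about 50° through about 5° at the transition state to about 55°. OrbMol v2 was trained to match ωB97M-V/def2-TZVPD.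

Now I hold the forecast against these numbers, one line at a time. For the barrier in electronic energy the guess stood at 14.5 kcal/mol, 4.3 kcal/mol too high. For end minus start in electronic energy the guess was -1.0 kcal/mol, 1.1 kcal/mol too high. For the axis at the transition state the guess, 1.44 Å, equals what was computed.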